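Let us begin with what the forecaster could see, and what not. It had the two drawn structures, `C[C@H:1]([OH:3])[C:8](O)(O)[O:4]O` and `C[C@@H:1]([O:4]O)[C:8](O)(O)[OH:3]`, the list of bonds that change, and the question. It had no number from any calculation. You can read the same things off the drawing yourself. C1 carries a methyl group and the hydroxyl oxygen O3. Its neighbour C8 carries two further hydroxyl groups and the hydroperoxyl oxygen O4. In the step the two oxygens swap carbons: C8-O3 forms, C1-O4 forms, C8-O4 breaks, C1-O3 breaks. The reacting atoms C1, O3, C8 and O4 make a ring of four atoms at the transition state.

What did the forecaster make of that? The forecaster reasoned that both oxygens would have to bridge the two carbons while all four bonds change. It expected such a tight ring to be costly, with both carbons close to five neighbours. Some relief was expected from the hydroxyl groups on the one carbon and the methyl group on the other, which should help to carry positive character. The lone pairs on the migrating oxygens should, it thought, bind the new carbon while the old bond is still there. Weighing these, the forecaster guessed a barrier. The forecaster judged that the two sides of the reaction would be close in energy, so it expected a transition state in the middle of the path. The two bonds to the hydroperoxyl oxygen should then be stretched to a like degree, and the breaking one was guessed slightly shorter than the forming one.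

Now to the computed saddle point, and you may take the geometry as your starting place. How long is the new bond from C1 to the hydroperoxyl oxygen? The optimised structure has a C1-O4 distance of 2.08 Å at the transition state, against a C1-O4 distance of 1.43 Å at the product end of the path. On this length, the blind forecast of 2.00 Å for C1-O4 at the transition state is 0.08 Å shorter than the calculated value and counts as a hit. And the old bond of that same oxygen? It starts with a C8-O4 distance of 1.45 Å at the reactant end of the path, and the saddle point shows a C8-O4 distance of 2.36 Å at the transition state. The forecast of 1.95 Å for C8-O4 is 0.41 Å shorter than the calculated value. The guess that the breaking bond would be slightly shorter than the forming one does not hold: C8-O4 is the longer of the two.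

How far has each bond come? A word on the measures: the bond orders are of Wiberg's kind, in the IAO basis and the charges are IAO charges, at B3LYP-D3(BJ)/def2-SVP. For the hydroperoxyl oxygen, C8-O4 has made 93% of its change in bond order at the transition state, while C1-O4 has made 29% of its change in bond order. For the hydroxyl oxygen, C1-O3 has made 52% of its change in bond order, and C8-O3 has made 34% of its change in bond order. Over the whole ring, on average the four forming and breaking bonds stand at 52% of their change in bond order. Where on the path does that place the saddle point? The blind forecast that the transition state would be central holds: the saddle point is central.

That leaves the height of the climb. The convention comes with it: barriers are counted from the minimum at the reactant end of the path; unless something else is named they are given in electronic energy, in the gas phase, at ωB97M-V/def2-TZVP//B3LYP-D3(BJ)/def2-SVP. In the calculation this oxygen swap has a barrier of 70.9 kcal/mol in electronic energy above the minimum at the reactant end of the path at ωB97M-V/def2-TZVP//B3LYP-D3(BJ)/def2-SVP in the gas phase. For the energy, then, the blind forecast of 52.0 kcal/mol for the barrier in electronic energy above the minimum at the reactant end of the path at ωB97M-V/def2-TZVP//B3LYP-D3(BJ)/def2-SVP in the gas phase lies 18.9 kcal/mol under the calculated value.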